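The ring in which the bonds change holds six reacting atoms at the saddle point, and the drawn step shows where they come from: `F/[CH:1]=[CH:3]/[CH:9]=[CH2:5].FC[CH:2]=[O:7]>>FC[C@H:2]1[CH2:5][CH:9]=[CH:3][C@H:1](F)[O:7]1`. C1, C3, C9 and C5 are the four-carbon chain of `[CH2:5]=[CH:9]/[CH:3]=[CH:1]/F`, with the fluorine on C1. C2 and O7 are the carbonyl carbon and oxygen of `[O:7]=[CH:2]CF`, and C2 also carries the fluoromethyl group. The step drawn here, read from left to right, is a hetero-Diels-Alder reaction of a diene with a heterodienophile.

Reading the drawing, C5-C2 forms and C1-O7 forms. C9-C3 rises to a double bond. C5-C9 drops to a single bond, C3-C1 drops to a single bond, and C2-O7 drops to a single bond. The result is `FC[C@H]1CC=C[C@H](F)O1`, a six-membered ring with one oxygen in it. The transition state is exo.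

The saddle point and the minima on both sides were optimised at B3LYP-D3(BJ)/def2-SVP, and every other level here is a single point on those structures. When I read a barrier for this step, I want its level right beside it. How high is the barrier at the geometry's own level? What does each of the other levels give for the same saddle point? And how far does each one stand from the geometry's own level?

Unless something else is named, an energy here is an electronic energy at B3LYP-D3(BJ)/def2-SVP in the gas phase and a barrier is counted from the separated molecules. On that footing the calculation arrives at a barrier that comes to 14.9 kcal/mol in electronic energy above the separated molecules at B3LYP-D3(BJ)/def2-SVP in the gas phase. The single points start with a barrier that comes to 20.5 kcal/mol in electronic energy above the separated molecules at B3LYP/6-31G(d)//B3LYP-D3(BJ)/def2-SVP in the gas phase. A change of basis set in that name brings a barrier that comes to 21.4 kcal/mol in electronic energy above the separated molecules at B3LYP/def2-SVP//B3LYP-D3(BJ)/def2-SVP in the gas phase. Another name comes next, with a barrier that comes to 16.0 kcal/mol in electronic energy above the separated molecules at PBE0-D3(BJ)/def2-TZVP//B3LYP-D3(BJ)/def2-SVP in the gas phase. The last two levels share one name ahead of two basis sets. The first of this pair has a barrier that comes to 21.1 kcal/mol in electronic energy above the separated molecules at ωB97X-D/6-311+G(d,p)//B3LYP-D3(BJ)/def2-SVP in the gas phase. The second has a barrier that comes to 22.1 kcal/mol in electronic energy above the separated molecules at ωB97X-D/def2-TZVP//B3LYP-D3(BJ)/def2-SVP in the gas phase.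

Now the whole step, from the two starting molecules to the ring, in the same order. The geometry's own level has a -37.8 kcal/mol reaction energy in electronic energy between the separate, relaxed molecules of the two sides at B3LYP-D3(BJ)/def2-SVP in the gas phase. The single points begin with a -32.2 kcal/mol reaction energy in electronic energy between the separate, relaxed molecules of the two sides at B3LYP/6-31G(d)//B3LYP-D3(BJ)/def2-SVP in the gas phase. Next stands a -32.3 kcal/mol reaction energy in electronic energy between the separate, relaxed molecules of the two sides at B3LYP/def2-SVP//B3LYP-D3(BJ)/def2-SVP in the gas phase. After it comes a -40.7 kcal/mol reaction energy in electronic energy between the separate, relaxed molecules of the two sides at PBE0-D3(BJ)/def2-TZVP//B3LYP-D3(BJ)/def2-SVP in the gas phase. The last pair opens with a -37.7 kcal/mol reaction energy in electronic energy between the separate, relaxed molecules of the two sides at ωB97X-D/6-311+G(d,p)//B3LYP-D3(BJ)/def2-SVP in the gas phase. It closes with a -36.4 kcal/mol reaction energy in electronic energy between the separate, relaxed molecules of the two sides at ωB97X-D/def2-TZVP//B3LYP-D3(BJ)/def2-SVP in the gas phase.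

Back to the barrier, with each level now set beside the geometry's own. Taking the names in the same order, set against B3LYP-D3(BJ)/def2-SVP, B3LYP/6-31G(d)//B3LYP-D3(BJ)/def2-SVP raises the barrier, counted from the separated molecules, by 5.6 kcal/mol; both barriers are in electronic energy in the gas phase. For the next name, set against B3LYP-D3(BJ)/def2-SVP, PBE0-D3(BJ)/def2-TZVP//B3LYP-D3(BJ)/def2-SVP raises the barrier, counted from the separated molecules, by 1.1 kcal/mol; both barriers are in electronic energy in the gas phase. For the first of the last pair, set against B3LYP-D3(BJ)/def2-SVP, ωB97X-D/6-311+G(d,p)//B3LYP-D3(BJ)/def2-SVP raises the barrier, counted from the separated molecules, by 6.2 kcal/mol; both barriers are in electronic energy in the gas phase. For the second, set against B3LYP-D3(BJ)/def2-SVP, ωB97X-D/def2-TZVP//B3LYP-D3(BJ)/def2-SVP raises the barrier, counted from the separated molecules, by 7.2 kcal/mol; both barriers are in electronic energy in the gas phase.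

One term can also be taken on its own at the geometry's level: at B3LYP-D3(BJ)/def2-SVP, in electronic energy, the D3(BJ) dispersion term lowers the barrier, counted from the separated molecules, by 6.5 kcal/mol.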